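In `C[C@@:9]12CC[C@@H:8]([N:1]=[N:5]1)[N:6]=[N:2]2`, the hydrogen member, the bridgehead C9 carries a methyl group and the bridgehead C8 a hydrogen. Two azo bridges and a two-carbon bridge join these bridgeheads. In `COC(=O)O[C@H]1C[C@@H:8]2[N:1]=[N:5][C@@:9]1(C)[N:2]=[N:6]2`, the methoxycarbonyloxy member, the bridge carbon joined to C9 carries a methoxycarbonyloxy group in place of a hydrogen. That carbon neither gains nor loses a bond, and the group therefore stands next to a reacting atom. The hydrogen member reacts as `C[C@@:9]12CC[C@@H:8]([N:1]=[N:5]1)[N:6]=[N:2]2>>C[C:9]1=[N:5][N:1]=[CH:8]CC1.[N:6]#[N:2]`, and the methoxycarbonyloxy member goes the same way as drawn. C9-N2 and N6-C8 break, and N2 and N6 leave as dinitrogen. C9-N5 and C8-N1 rise to double bonds, N2-N6 rises to a triple bond, and N1-N5 drops to a single bond. The ring that remains has six members.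

The forecaster reasoned that the group could act only through space and the sigma framework. It reasoned that the oxygen would drain electron density from C9 and nudge the barrier up a little. The forecaster expected the opening of the cage to relieve the contact between the group and the neighbouring azo bridge. It also expected the group to polarize the ring carbon-carbon bonds and ease the loss of nitrogen from C9. The forecaster judged that these terms would slightly outweigh the penalty at C9, and that the methoxycarbonyloxy member would have a marginally lower barrier.

Barriers are counted from the reactant at its lowest located minimum; unless something else is named they are given in electronic energy, in the gas phase, at ωB97M-V/def2-TZVP//B3LYP-D3(BJ)/def2-SVP. On the direction of the effect, the blind forecast that the methoxycarbonyloxy member would have the lower barrier holds: the barrier in electronic energy above the reactant at its lowest located minimum at ωB97M-V/def2-TZVP//B3LYP-D3(BJ)/def2-SVP in the gas phase for the methoxycarbonyloxy member, 11.6 kcal/mol, is lower than that for the hydrogen member, 12.9 kcal/mol. On its size, the blind forecast of 1.5 kcal/mol for the gap by which the methoxycarbonyloxy member would lie below the other, both barriers taken in electronic energy above the reactant at its lowest located minimum at ωB97M-V/def2-TZVP//B3LYP-D3(BJ)/def2-SVP in the gas phase, came out 0.2 kcal/mol too large, which counts as a hit. As a single difference, the barrier in electronic energy above the reactant at its lowest located minimum at ωB97M-V/def2-TZVP//B3LYP-D3(BJ)/def2-SVP in the gas phase of the methoxycarbonyloxy member lies 1.3 kcal/mol below that of the hydrogen member.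

The two transition states now come into view. C9 is the atom beside the group, and C9-N2 is the breaking bond that starts from it, while N6-C8 starts from the opposite bridgehead. Charges are IAO charges and bond orders are Wiberg bond orders in the IAO basis, at B3LYP-D3(BJ)/def2-SVP. C9-N2 and N6-C8 are about equally far along at the transition state of the hydrogen member, and at the transition state of the methoxycarbonyloxy member, C9-N2 and N6-C8 are about equally far along. Across the pair, the two members are about the same in the mean share of their change in bond order that the two breaking bonds have made, the charge on C9, the charge on N2, the charge on N6, the charge on C8 and the synchronicity, all at the transition state. Along the path, the transition state is central in both members. At the product end of the step, the reaction energy in electronic energy between the separate, relaxed molecules of the two sides at ωB97M-V/def2-TZVP//B3LYP-D3(BJ)/def2-SVP in the gas phase for the methoxycarbonyloxy member, -36.5 kcal/mol, is lower than that for the hydrogen member, -35.4 kcal/mol. For comparison, the barrier in electronic energy above the reactant at its lowest located minimum at B3LYP-D3(BJ)/def2-SVP in the gas phase for the hydrogen member, 9.8 kcal/mol, is higher than that for the methoxycarbonyloxy member, 8.5 kcal/mol.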